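`Cl[C:4]1=[CH:5]C[CH:1]=[CH:7]1.O=C/[CH:8]=[CH:6]/Cl`

The question is what putting a methyl group in place of a chloro group on C4 of the cyclopentadiene ring does to the barrier and the transition state of its cycloaddition with `O=C/C=C/Cl`.

As drawn, the two ring partners are `Cl[C:4]1=[CH:5]C[CH:1]=[CH:7]1` and `C[C:4]1=[CH:5]C[CH:1]=[CH:7]1`, and the other partner in both is `O=C/[CH:8]=[CH:6]/Cl`, with an aldehyde group on C8 and a chlorine on C6. The diene of the ring runs C5, C4, C7, C1, and its two ends take the new bonds: C5-C6 forms and C1-C8 forms. In the same step, C4-C7 rises to a double bond, and C5-C4, C7-C1 and C6-C8 each drop to a single bond. The group that varies sits on C4, an atom that takes no new bond and stands next to C5, an atom that does. C5 meets the carbon bearing the chlorine, and C1 meets the carbon bearing the aldehyde group.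

From the structures one would expect the methyl group to act as a donor and lift the occupied frontier orbital of the diene, which would narrow the gap to the empty orbital of the dienophile. The forecaster reasoned that a donor on C4 would enlarge the occupied orbital at C5, and that C6 would want that density most. The forecaster reasoned that the chlorine on C4 would pull electron density away inductively. That should make the diene a poorer partner for the dienophile. The forecaster judged that neither group would interfere with the approach. The forecaster concluded that the methyl member would have the lower barrier. The forecaster guessed a size for that gap as well.

In the calculation, the level is ωB97M-V/def2-TZVP//B3LYP-D3(BJ)/def2-SVP in the gas phase and the energies are given in electronic energy, unless something else is named; a barrier is counted from the separated molecules. The blind forecast that the methyl member would have the lower barrier holds: the barrier in electronic energy above the separated molecules at ωB97M-V/def2-TZVP//B3LYP-D3(BJ)/def2-SVP in the gas phase for the chloro member, 14.8 kcal/mol, is higher than that for the methyl member, 13.6 kcal/mol. On the size of the gap, the blind forecast of 1.5 kcal/mol for the gap by which the methyl member would lie below the other, both barriers taken in electronic energy above the separated molecules at ωB97M-V/def2-TZVP//B3LYP-D3(BJ)/def2-SVP in the gas phase, came out 0.3 kcal/mol too large, which counts as a hit. From the calculation's two barriers, the barrier in electronic energy above the separated molecules at ωB97M-V/def2-TZVP//B3LYP-D3(BJ)/def2-SVP in the gas phase of the chloro member lies 1.2 kcal/mol above that of the methyl member.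

Each transition state has a ring of six reacting atoms and is exo, with the aldehyde group s-cis to the reacting C6-C8 double bond. By bond order is meant the Wiberg bond order in the IAO basis, at B3LYP-D3(BJ)/def2-SVP. The group stands on C4, next to C5. The bonds to ask about now are C5-C6 and then C1-C8. The chloro member is taken here, then the methyl member.

C1-C8 at the transition state of the chloro member, 2.47 Å, is longer than C5-C6, 2.07 Å, and at the transition state of the chloro member, C5-C6 is further along than C1-C8. C5-C6 at the transition state of the methyl member, 2.07 Å, is shorter than C1-C8, 2.49 Å, and C5-C6 is further along than C1-C8 at the transition state of the methyl member. Side by side, the two members are about the same in the C5-C6 distance, the C1-C8 distance, the share of its change in bond order that C5-C6 has made and the share of its change in bond order that C1-C8 has made, all at the transition state. For the place of the saddle point on the path, the transition state is early in both members.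

The step ends at the products, `O=C[C@H]1[C@H](Cl)[C@H]2C[C@@H]1C=C2Cl` for chloro and `CC1=C[C@H]2C[C@@H]1[C@@H](Cl)[C@@H]2C=O` for methyl. The reaction energy in electronic energy between the separate, relaxed molecules of the two sides at ωB97M-V/def2-TZVP//B3LYP-D3(BJ)/def2-SVP in the gas phase for the chloro member, -30.4 kcal/mol, is higher than that for the methyl member, -31.9 kcal/mol.

One more pair of barriers remains. The barrier in electronic energy above the separated molecules at B3LYP-D3(BJ)/def2-SVP in the gas phase for the methyl member, 6.4 kcal/mol, is lower than that for the chloro member, 7.6 kcal/mol.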